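What is the barrier of the step `C/[CH:9]=[N:4]/[C:3](N)=[CH:7]/C>>C[CH:9]1[N:4]=[C:3](N)[CH:7]1C` in two kinds of calculation, where does it stand among the steps of its class, and what allowance does it give for a next step? C9 bears a methyl group and one hydrogen, and C7 likewise bears a methyl group and one hydrogen, while C3, next to C7, bears an amino group and N4 bears no hydrogen. In this step a carbon-carbon bond forms, a carbon-nitrogen single bond becomes a double bond, a carbon-carbon double bond becomes a single bond and a carbon-nitrogen double bond becomes a single bond; the steps of its class, steps that start from one molecule, taken from a public data set and computed anew, all share this pattern of bonds between the same elements. For the class it counts which bonds change and which of them share an atom, nothing else in the molecule; no member has more than 10 non-hydrogen atoms. The reactant `C/[CH:9]=[N:4]/[C:3](N)=[CH:7]/C` is an open chain of seven non-hydrogen atoms, with no ring and no formal charge. Its reacting atoms stand in the row C9, N4, C3, C7, with a double bond at each end of the row and a single bond between N4 and C3. The two ends of the row are joined: the new bond C9-C7 forms. C3-N4 rises to a double bond, while C3-C7 and C9-N4 each drop to a single bond. At the saddle point the reacting atoms C9, N4, C3 and C7 form a ring. The product `C[CH:9]1[N:4]=[C:3](N)[CH:7]1C` holds a new four-membered ring. In it C9 and C7 are ring carbons that each bear a methyl group and one hydrogen, and C3 bears the amino group and a double bond to N4.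

Counted from the minimum at the reactant end of the path: electronic energies, gas phase, geometries from B3LYP-D3(BJ)/def2-SVP throughout. This step's barrier is 33.1 kcal/mol at M06-2X/def2-TZVP and 31.6 kcal/mol at ωB97M-V/def2-TZVP: it moves by -1.5 kcal/mol. In its class, 289 steps computed alike, the same change comes to -2.1 kcal/mol in the median and to between -2.8 kcal/mol and -1.5 kcal/mol in eight of ten: this step lies at the upper edge of that span. For a next step computed alike expect the barrier at ωB97M-V/def2-TZVP within 0.7 kcal/mol of its barrier at M06-2X/def2-TZVP plus the class's median: eight of ten or more of the counted steps lay inside. This step itself: 33.1 kcal/mol at M06-2X/def2-TZVP against 31.6 kcal/mol at ωB97M-V/def2-TZVP, 1.5 kcal/mol apart; with the median added 31.0 kcal/mol, 0.6 kcal/mol apart: within the allowance. This step is one of the 289 steps counted.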